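On seeing `O[CH:6]1[CH:7]=[N:5][CH2:4][NH:1]1`, the forecaster thought of a dipolar cycloaddition run backwards. The molecule as drawn is a five-membered ring made of N1, C6, C7, N5 and C4, with a hydroxyl group on C6. In the step under discussion, `O[CH:6]1[CH:7]=[N:5][CH2:4][NH:1]1>>[H]/[N:1]=[CH:6]/O.[N+:5](=[CH-:7])=[CH2:4]`, the ring falls into two fragments. C6-C7 breaks and C4-N1 breaks. N1 and C6 leave as `[H]/N=C/O`, while C7, N5 and C4 leave as `[CH-]=[N+]=C`.

The forecaster reasoned that the three-atom fragment carries no group able to spread its charges and would therefore be costly to make. It reasoned that the two-atom fragment would give little back through its new double bond. The reaction should thus run strongly against the energy, and the transition state was expected to look like the products, with both ring bonds stretched well past their ring values. The forecaster argued that cleaving two sigma bonds would be only partly repaid by the developing pi systems, so that the barrier should be large. On the two distances, the forecaster thought that N5 could already steady negative character at C7. The distance between C6 and C7 was therefore expected to be the longer one at the saddle point, with the distance between C4 and N1 expected to trail it.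

The geometry comes first. The optimised ring has C6-C7 measuring 1.52 Å at the reactant end of the path and C4-N1 measuring 1.46 Å. At the saddle point the carbon-carbon contact appears as C6-C7 measuring 2.26 Å at the transition state. The forecast of 2.30 Å for C6-C7 is 0.04 Å longer than the calculated value and counts as a hit. The carbon-nitrogen contact is found as C4-N1 measuring 2.23 Å. For this second distance, the forecast of 2.05 Å for C4-N1 is 0.18 Å shorter than the calculated value.

How far have the bonds themselves come? A word on definitions is needed here: charges are IAO charges and bond orders are Wiberg bond orders in the IAO basis, at B3LYP-D3(BJ)/def2-SVP. In these terms C6-C7 has made 67% of its change in bond order at the transition state, and C4-N1 has made 71% of its change in bond order. The two bonds that take up double-bond character in the fragments appear as C6-N1 with a bond order of 1.58 and C4-N5 with a bond order of 1.48. As to where the saddle point lies along the path, the blind forecast that the transition state would be late holds: this is a late transition state.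

The energies remain, and their convention is stated once: what follows is electronic energy at M06-2X/def2-TZVP on geometries from B3LYP-D3(BJ)/def2-SVP in the gas phase wherever nothing else is named, with each barrier counted from the minimum at the reactant end of the path. Between ring and fragments the computation yields a reaction energy of 50.7 kcal/mol in electronic energy between the minima at the two ends of the path at M06-2X/def2-TZVP//B3LYP-D3(BJ)/def2-SVP in the gas phase. Two other functionals frame the climb. One returns a 59.9 kcal/mol barrier in electronic energy above the minimum at the reactant end of the path at B3LYP-D3(BJ)/def2-SVP in the gas phase. The other returns a 67.7 kcal/mol barrier in electronic energy above the minimum at the reactant end of the path at ωB97M-V/def2-TZVP//B3LYP-D3(BJ)/def2-SVP in the gas phase. The reference value for this discussion is a 65.9 kcal/mol barrier in electronic energy above the minimum at the reactant end of the path at M06-2X/def2-TZVP//B3LYP-D3(BJ)/def2-SVP in the gas phase. Against that figure, the blind forecast of 56.0 kcal/mol for the barrier in electronic energy above the minimum at the reactant end of the path at M06-2X/def2-TZVP//B3LYP-D3(BJ)/def2-SVP in the gas phase lies 9.9 kcal/mol under the calculated value.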